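Look at the reaction on the board: `C[c:8]1[n:3][cH:1][cH:11][n:7][n:4]1.O=C(C(F)(F)F)[CH:6]=[CH2:2]>>C[C@:8]12[N:3]=[CH:1][C@H:11]([N:7]=[N:4]1)[CH2:2][C@H:6]2C(=O)C(F)(F)F`. What sits on the reacting atoms? Start with the ring `C[c:8]1[n:3][cH:1][cH:11][n:7][n:4]1`: it has six members, three of them nitrogen, and N4 and N7 are bonded to each other. C8 carries the methyl group, the ring's only substituent, and stands between N3 and N4. Across the ring you find C11, which bears a hydrogen and has N7 and C1 as neighbours. C1 bears a hydrogen too. Now the other reactant, `[CH2:2]=[CH:6]C(=O)C(F)(F)F`. Its double bond runs between C6 and C2. C2 is a bare methylene end, and C6 carries the carbonyl group, whose carbon in turn holds a trifluoromethyl group.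

Which bonds must form? Compare the two sides. In the product C8 is bonded to C6 and C11 to C2, so C8-C6 forms and C11-C2 forms, and opposite corners of the ring are joined to the two ends of the alkene. Notice which end goes where: the carbon with the methyl group meets the carbon with the carbonyl group, and C11 meets the methylene end.

What happens to the ring? C8 and C11 each end up with four single bonds, so the ring's bonds have to rearrange. C8-N4 drops to a single bond, N7-C11 drops to a single bond, and N4-N7 rises to a double bond. On the other side, C8-N3 and C1-C11 each drop to a single bond, and N3-C1 rises to a double bond. C6-C2 drops to a single bond. What do you have at the end? A bridged structure with two bridgehead carbons, C8 and C11, joined by three bridges of two atoms each: N3 and C1, N4 and N7, C6 and C2. The carbonyl group and the trifluoromethyl group are drawn unchanged on C6.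

So how high is this step?

Each number in a solvent rests on single points at the gas-phase geometries, in electronic energy at B3LYP-D3(BJ)/def2-SVP, and is set against the gas phase; the barrier is counted from the complex of the two partners; up to 0.5 kcal/mol counts as about the same. For this step the calculation gives a barrier of 20.6 kcal/mol in the gas phase. Acetonitrile lowers the barrier by 0.9 kcal/mol in the conductor-like model and lowers it by 0.9 kcal/mol in SMD. Toluene lowers the barrier by 0.5 kcal/mol in the conductor-like model and raises it by 0.1 kcal/mol in SMD: both count as about the same as in the gas phase. Acetonitrile and toluene leave the barrier about where the other does, 0.4 kcal/mol apart, both in the conductor-like model. The charges are IAO charges. As drawn, the labelled atoms are C8, N3, C1, C11, N7 and N4 of the ring and C6 and C2 of the alkene: at them C8-C6 and C11-C2 form, N4-N7 and N3-C1 each rise to a double bond, and C8-N4, N7-C11, C8-N3, C1-C11 and C6-C2 each drop to a single bond. Signs aside, the labelled atoms bear about as much charge at the transition state as at the reactant end of the path. Take 100 steps computed alike whose labelled atoms bear about as much charge, signs aside, at the transition state: acetonitrile in the conductor-like model lowers the barrier in 51 of them, leaves it about the same in 33 and raises it in 16; this step is among the 51 with the lower barrier; in SMD acetonitrile lowers this step's barrier.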